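Which bonds have to be made and which broken, label by label, in `NC(=O)[C:6](/[CH:3]=[CH:1]\[CH:4]=[CH2:8])=[CH2:2]>>NC(=O)[C:6]1=[CH:3][CH:1]=[CH:4][CH2:8][CH2:2]1`?

As drawn, from left to right, this step is a 6 pi electrocyclic ring closure.

What joins up? C8-C2 forms, and it is the one new link between atoms. Nothing breaks outright: every pair of atoms joined in the reactant stays joined, and each hydrogen stays on its carbon.

What happens to the bonds along the chain? C8-C4 drops to a single bond, C1-C3 drops to a single bond, and C6-C2 drops to a single bond. C4-C1 rises to a double bond, and C3-C6 rises to a double bond. Those five bonds change in order alone.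

What is the reactant? It is an open chain of six carbons, running C2, C6, C3, C1, C4, C8, with three double bonds alternating with two single bonds. The double bonds are C6-C2, C1-C3 and C4-C8, and the middle one, C1-C3, is drawn cis.

What sits at the reacting atoms? C2 and C8 are the two methylene ends of the chain. C3, C1 and C4 each bear one hydrogen. C6 bears the primary amide group, joined through its carbonyl carbon, and carries no hydrogen. The bonds of the amide group stand outside the changes of this step.

What is new in the product? A six-membered ring of carbons, closed by C8-C2. Its double bonds are C3-C6 and C4-C1, which makes it a cyclohexadiene. C2 and C8 are now adjacent ring methylene groups, and the amide group stands on C6, a carbon of a ring double bond.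

The geometries come from B3LYP-D3(BJ)/def2-SVP; the barriers, electronic energies in the gas phase, count from the reactant at its lowest located minimum. This step's barrier reads 24.3 kcal/mol at B3LYP-D3(BJ)/def2-SVP and 28.0 kcal/mol at ωB97M-V/def2-TZVP, a move by +3.7 kcal/mol. Over 171 steps of the class, computed alike, that change has a median of +1.8 kcal/mol; its middle eight tenths run from +1.0 kcal/mol to +3.1 kcal/mol: this step lies over the upper end of that span. A next step of this class computed alike: its barrier at B3LYP-D3(BJ)/def2-SVP plus the class's median, give or take 1.3 kcal/mol, is what to expect at ωB97M-V/def2-TZVP: it held in eight of ten or more of these steps. Tried on this step: 26.1 kcal/mol expected, 28.0 kcal/mol found at ωB97M-V/def2-TZVP: off by 1.9 kcal/mol, outside the allowance.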